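`c1(c[c:5]([Br:2])[c:4](-[n:8]2[n:1]nc(CCC)[c:7]2[CH3:9])[c:3]([Br:6])c1)C(F)(F)F`

The part that moves is the bond N8-C4, the single link between the two rings of this molecule.

`c1(c[c:5]([Br:2])[c:4](-[n:8]2[n:1]nc(CCC)[c:7]2[CH3:9])[c:3]([Br:6])c1)C(F)(F)F`

What happens here is a biaryl-type turn through the plane. The five-membered ring holds a row of three nitrogens, N1 and N8 among them, and carries a propyl group on the carbon beside C7. The six-membered ring carries a trifluoromethyl group opposite C4. Of the four atoms beside the axis, N1 is bare, C7 bears a methyl group, C3 bears a bromine and C5 bears a bromine. In the flat form C7 lines up with C3, and N1 with C5. Behind coordinates and energies stands OrbMol v2, a neural network potential.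

The forecaster began from the flanking positions, saw that most of them were occupied, and judged that the rings would stand almost at right angles, with little to gain from conjugation into an electron-poor aryl ring. It allowed a small tilt from the asymmetry between C7 and N1 and from the propyl group buttressing the methyl. For the barrier it turned to the flat form, where the methyl on C7 was pressed against Br6 and the lone pair of N1 faced Br2. It rated the methyl and bromine clash as severe, and the N1 contact as milder but still repulsive. It credited the five-membered ring with splaying its substituents outward, and set against that the short bond N8-C4 and the buttressing propyl group. It let in-plane bending, ring puckering and bond stretching absorb part of the clash, and settled on a barrier that was high yet below those of fully tetra-substituted biaryls.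

The potential approximates ωB97M-V in def2-TZVPD. The answer now passes from the forecast to the calculation, and the geometry comes first. How far does the axis turn along the path? The twist about N8-C4 reads 6° in the transition state, against about 90° before the turn and about 90° after the turn. For the twist at the start the guess came to 87°, about 3° too narrow. The dihedral angle C7-N8-C4-C5 is -176° at the saddle point. The contacts at each edge of the ring pair come next. On the edge where C7 faces C3, the closest contact at the transition state is H9···Br6 at 2.71 Å. Where N1 passes C5, the nearest approach is N1···Br2 at 2.81 Å. The atoms around N8 complete the picture. The angle N1-N8-C4 is 121° before the turn, 113° in the transition structure and 121° after the turn. N8-C4 comes to 1.44 Å in the transition state, against 1.41 Å before the turn and 1.41 Å after the turn.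

The energies remain. The scale is gas-phase electronic energy, from the starting form. The turn demands a climb of 32.4 kcal/mol to the saddle point. The barrier is that of one initial conformer. For the barrier the forecast came to 23.0 kcal/mol, 9.4 kcal/mol too low. End minus start comes to 0.0 kcal/mol, and the two count as level. A turn in the opposite sense is equivalent in the drawing, as one ring is symmetric about the axis, and was not computed.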